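What has to be made and broken in `O=[C:4]1[O:6][CH2:1][C@H:8]1OC(F)(F)F>>O=[C:4]=[CH:8]OC(F)(F)F.[O:6]=[CH2:1]`? The step drawn here, read from left to right, is a [2+2] cycloreversion of a beta-lactone to a ketene and a carbonyl compound. Two bonds break, and you can read them straight off the labels: C8-C1 and O6-C4. And what is made? No two atoms that stand apart in the reactant become bonded; instead, C8-C4 rises to a double bond and C1-O6 rises to a double bond.

Now look at the reactant on its own, `O=[C:4]1[O:6][CH2:1][C@H:8]1OC(F)(F)F`. What kind of molecule is it? It is a four-membered ring of C4, O6, C1 and C8, a cyclic ester. C4 is the carbonyl carbon and bears the oxygen outside the ring. O6 is the ring oxygen, bonded to C4 and C1. What does each of the other ring atoms bear? C1 is a methylene carbon with two hydrogens. C8 bears one hydrogen and a trifluoromethoxy group, attached through its oxygen, and it is drawn as a stereocentre.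

How do the changing bonds lie in that ring? You have four ring bonds to look at. The two that break, C8-C1 and O6-C4, share no atom. The two that remain, C8-C4 and C1-O6, are the two that become double bonds. What do you get? The ring is gone, and there are two molecules. One is the ketene `O=[C:4]=[CH:8]OC(F)(F)F`, in which C4 keeps its carbonyl oxygen and C8 keeps its hydrogen and trifluoromethoxy group, with the stereocentre gone. The other is formaldehyde, `[CH2:1]=[O:6]`, in which C1 keeps its two hydrogens.

Counted from the reactant at its lowest located minimum: electronic energies, gas phase, geometries from B3LYP-D3(BJ)/def2-SVP throughout. At B3LYP/def2-SVP this step's barrier is 54.8 kcal/mol, at B3LYP-D3(BJ)/def2-SVP 54.3 kcal/mol: a move by -0.5 kcal/mol. Of its class 161 steps are computed alike: for them that move has a median of -0.6 kcal/mol, and eight of ten lie between -1.1 kcal/mol and 0.0 kcal/mol: this step lies inside that span. A next step of this class computed alike: its barrier at B3LYP/def2-SVP plus the class's median, give or take 0.6 kcal/mol, is what to expect at B3LYP-D3(BJ)/def2-SVP: it held in eight of ten or more of these steps. Held against this step: the sum, 54.2 kcal/mol, lies 0.1 kcal/mol from the barrier at B3LYP-D3(BJ)/def2-SVP, 54.3 kcal/mol: inside the allowance.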